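`COc1ccc(C[S@@H+:3][SiH2-:4])cc1`

Which bonds have to be made and broken between S3, Si4 and H3 in `COc1ccc(C[S@@H+:3][SiH2-:4])cc1>>COc1ccc(C[S:3][SiH3:4])cc1`? The step drawn here, read from left to right, is a shift of a hydrogen from sulfur to silicon in the Lewis adduct of a silylene with a single thiol molecule, the second half of the insertion into the S-H bond, computed in the gas phase. Read the two sides and you have the answer: S3-H3 breaks and Si4-H3 forms, and H3 passes from S3 to Si4. What does the reactant look like? You have a benzene ring with two groups para to each other, a methoxy group and a methylene carbon, and that methylene carbon is bonded to S3. S3 has three bonds in the reactant, to the methylene carbon, to Si4 and to H3, and it carries the formal positive charge. What about Si4? It has three bonds as well, to S3 and to two hydrogens of its own, and it carries the formal negative charge. And the product? You see a neutral molecule with no formal charges: S3 has two bonds, to the methylene carbon and to Si4, and Si4 has four, to S3, to its two hydrogens and to the former H3. A barrier is counted from the reactant at its lowest located minimum; no structure was relaxed in a solvent model: each such model acts on the gas-phase geometries as they are; the level is B3LYP-D3(BJ)/def2-SVP throughout, and the kind of energy is electronic. This step's barrier is 16.1 kcal/mol in the gas phase and 18.4 kcal/mol in a conductor-like polarizable continuum model of toluene; that makes a shift of +2.3 kcal/mol. In the class as counted, 141 steps, the median of the shifts is +2.0 kcal/mol, and +1.5 kcal/mol to +2.4 kcal/mol is the span of eight in ten; this step belongs to those counted and lies within that span. For a further step that belongs to this class, the estimate of the barrier in the conductor-like model of toluene is the value in the gas phase plus 2.0 kcal/mol; that estimate has a margin of 0.5 kcal/mol, the farthest that the span runs from its median; that margin is on the change of medium alone. Worked through for this step, 16.1 kcal/mol plus 2.0 kcal/mol equals 18.1 kcal/mol; the calculation in the conductor-like model of toluene gives 18.4 kcal/mol; the gap, 0.3 kcal/mol, lies inside the margin; with nothing added the gap would be 2.3 kcal/mol.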